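Five reacting atoms form a ring at the saddle point, and you can pick them out in the reaction as drawn: `Br[C:6]#[N+:7][O-:8].C[C:1](C)=[N:3]CC#N>>C[C:1]1(C)[O:8][N:7]=[C:6](Br)[N:3]1CC#N`. The step drawn here, read from left to right, is a 1,3-dipolar cycloaddition of a nitrile oxide to an imine.

What do you have on the left? Take `[O-:8][N+:7]#[C:6]Br` to begin with. Its backbone is the chain C6, N7, O8. C6 carries the bromine and is triple-bonded to N7. N7 bears a formal positive charge, and O8, singly bonded to N7, bears a formal negative charge. The two ends of that chain, C6 and O8, are the atoms that take on new partners.

And the other molecule? `C[C:1](C)=[N:3]CC#N` is the imine, with C1 double-bonded to N3. C1 carries two methyl groups. N3 carries a methylene group, and that methylene group carries a cyano group. The cyano group, the methyl groups and the bromine stand outside the reacting atoms, and the product shows them unchanged.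

Which end goes to which? The labels tell you. C6 meets N3, and the bond C6-N3 forms. O8 meets C1, and the bond O8-C1 forms. That makes two new bonds, and no bond is drawn as broken.

What becomes of the multiple bonds? C6-N7 is drawn triple on the left and double on the right. N3-C1 drops to a single bond.

And on the right? In `C[C:1]1(C)[O:8][N:7]=[C:6](Br)[N:3]1CC#N` a new ring runs from C1 through O8, N7, C6 and N3 back to C1, and the formal charges are gone. C1 bears its two methyl groups, C6 bears the bromine, and N3 bears the methylene group with its cyano group.

B3LYP-D3(BJ)/def2-SVP for energies, geometries and harmonic frequencies alike, ideal gases at 298.15 K and 1 atm each; in this class two molecules meet at the saddle point, and barriers count from the separated molecules. From electronic to Gibbs free energy a barrier adds three changes: zero-point energy, thermal enthalpy, and entropy times minus the temperature. The barrier goes from 3.8 kcal/mol in electronic energy to 16.9 kcal/mol in free energy: by +13.1 kcal/mol. By itself the entropy term is +13.2 kcal/mol: two molecules that moved freely are one unit at the saddle point, and that motion is now vibration. Over 57 counted reactions of the class: a median of +13.4 kcal/mol, +11.7 kcal/mol to +14.5 kcal/mol for four in five; here it lies inside that range. Adding 13.4 kcal/mol to the electronic barrier of each of these reactions gave the one in free energy to within 1.7 kcal/mol in at least four cases in five: the margin to keep. This reaction's own sum, 17.2 kcal/mol, misses the computed 16.9 kcal/mol by 0.3 kcal/mol: inside the margin.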